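`COC(=O)c1ccc([C:9](=O)[O:5]/[CH:6]=[CH:8]\[C:2](C)=[O:1])cc1>>COC(=O)c1ccc([C:9](=O)[O:1]/[C:2](C)=[CH:8]\[CH:6]=[O:5])cc1`

`C[C:2](=[O:1])/[CH:8]=[CH:6]\[O:5][CH:9]=O>>C/[C:2]([O:1][CH:9]=O)=[CH:8]/[CH:6]=[O:5]`

Taken from left to right as drawn, the one reaction is a 1,5-shift of an acyl group between the two oxygens of an enol ester of a 1,3-dicarbonyl compound and so is the other.

Same in both reactions: five atoms in a row, O1, C2, C8, C6 and O5, with a methyl group on C2, and a carbonyl carbon C9 outside that row. On the left-hand side of each reaction, C9 sits on O5, C6 is the enol carbon that carries O5, and C2 is a ketone carbon with O1 as its carbonyl oxygen. On the right-hand side, C9 sits on O1, C2 is the enol carbon that carries O1, and C6 is an aldehyde carbon with O5 as its carbonyl oxygen. The bond changes are identical for the 4-(methoxycarbonyl)phenyl member and the hydrogen member. O1-C9 forms and O5-C9 breaks. C2-C8 rises to a double bond, and C6-O5 rises to a double bond. O1-C2 drops to a single bond, and C8-C6 drops to a single bond. The one changed group is the group on C9, an atom whose bonds change, and it is on C9 on both sides. In the hydrogen member that group is a hydrogen atom. In the 4-(methoxycarbonyl)phenyl member it is a benzene ring joined to C9 through one ring carbon, and the methoxycarbonyl group stands further off, para to that ring carbon.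

Right-hand side less left-hand side, taken between the reactant and the product, each at its lowest located minimum: that is either member's reaction energy; the level B3LYP-D3(BJ)/def2-SVP and electronic energy are common to the four reaction energies; two reaction energies within 1.0 kcal/mol of each other are too close to call; otherwise the more negative one is named as the lower; the structures of reactants and products were optimised once, in the gas phase, and both media use them. For the reaction energy in the gas phase the calculation returns 3.6 kcal/mol for the 4-(methoxycarbonyl)phenyl member and 2.7 kcal/mol for the hydrogen member; the two differ by 0.9 kcal/mol: too close to call. In a conductor-like polarizable continuum model of acetonitrile the reaction energy of the 4-(methoxycarbonyl)phenyl member is 4.2 kcal/mol and that of the hydrogen member 2.6 kcal/mol; the difference comes to 1.6 kcal/mol, and the lower value belongs to the hydrogen member. Run the hydrogen member's reaction forwards and the 4-(methoxycarbonyl)phenyl member's backwards, on paper: the energy of that exchange is the hydrogen member's reaction energy less the 4-(methoxycarbonyl)phenyl member's. As the medium changes, the 4-(methoxycarbonyl)phenyl member's reaction energy shifts by +0.6 kcal/mol, the hydrogen member's by -0.1 kcal/mol; with its sign, the difference is -0.9 kcal/mol before and -1.6 kcal/mol after the change, 0.7 kcal/mol apart. From 222 reactions of this class 292 pairs were formed and counted: a pair's difference changes by a median of 0.3 kcal/mol, against 0.2 kcal/mol for a reaction energy alone, both as sizes; in eight pairs out of ten the change is 0.9 kcal/mol or less; for the 76 pairs that can be ranked in the gas phase, the ranking in the conductor-like model of acetonitrile is the same in 55, reversed in none and too close to call in 21; this pair was itself counted. Given a further pair from this class, estimate the difference in the conductor-like model of acetonitrile by the one in the gas phase; eight times out of ten the two lie within 0.9 kcal/mol; the ranking is kept in 55 of 76 ranked pairs; here the difference is no steadier than a single reaction energy, whose median shift is 0.2 kcal/mol against 0.3 kcal/mol; the accuracy of the continuum model is not what these counts test. The rule, applied to this pair, misses by 0.7 kcal/mol, within the 0.9 kcal/mol allowed; the call is too close in the gas phase; in the conductor-like model of acetonitrile the lower reaction energy belongs to the hydrogen member.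

How often such an estimate holds was counted on some computed cases of the class; for further cases it may hold less often.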